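How high is the barrier for the passage of an aryl group from boron to palladium in this complex? The step is drawn here: `[Pd+:1]([c:2]1c(F)cc2c(O)c([N+](=O)[O-])c(nc2c1F)O)(<-[OH:5][B-:4]1(OCCO1)[c:6]1ccc(F)cc1)<-[P:3](c1ccccc1)(c1ccccc1)c1ccccc1>>[Pd:1]([c:2]1c(F)c2c(c(c([N+]([O-])=O)c(n2)O)O)cc1F)(<-[P:3](c1ccccc1)(c1ccccc1)c1ccccc1)(<-[OH:5][B:4]1OCCO1)[c:6]1ccc(F)cc1`. The step is the transmetalation of an aryl boronate to palladium. Pd1 holds a quinoline ring through C2, where fluorine atoms occupy both neighbouring ring positions; the same ring system carries a nitro group between hydroxyl groups, one of which stands next to the ring nitrogen. Both energies and geometries stem from OrbMol v2 (a neural network potential). The phosphine is triphenylphosphine, bound through P3. The third group on Pd1 is the hydroxyl oxygen O5, which is also attached to B4. Besides O5, B4 carries a five-membered ring made of its oxygens and an ethylene bridge, along with a fluorophenyl ring attached through C6. The fluorophenyl ring is the group in motion: C6 leaves B4 for Pd1. O5 stays on both Pd1 and B4 at both ends of the drawing. Where does C6 stand at the start? The drawing leaves it out, but C6 bridges B4 and Pd1 from the start. Which atoms face each other around the metal? Around Pd1, C6 faces P3 and O5 faces C2 at the saddle. The bonds of the moving carbon come first. At the saddle point Pd1-C6 comes to 2.13 Å; it is 2.31 Å in the form it leaves and 2.03 Å in the form it reaches. In the form it leaves C6-B4 is 1.64 Å, at the saddle point 1.97 Å. The potential imitates ωB97M-V/def2-TZVPD. Boron then passes from four attached groups to three. The sum of the three oxygen-boron-oxygen angles at B4 reads 341° in the transition state, against 325° in the form it leaves and 360° in the form it reaches. The metal adjusts alongside it. The angle C2-Pd1-C6 is 104° in the form it leaves, 91° in the transition state and 84° in the form it reaches. Pd1-P3 moves from 2.26 Å through 2.31 Å in the transition structure to 2.38 Å. At the saddle point the angle C2-Pd1-O5 comes to 170°; it is 173° in the form it leaves and 174° in the form it reaches. The energies complete the account. Gas-phase electronic energy is meant, measured from the first minimum, if nothing else is said. The step carries a barrier of 10.3 kcal/mol in electronic energy and a free energy barrier of 9.5 kcal/mol at 298 K (low modes treated after Grimme). One initial conformer stands behind the barrier. The second minimum sits 4.0 kcal/mol below the first in electronic energy. The second minimum then faces 14.3 kcal/mol in electronic energy for the reverse step. In free energy at 298 K the end lies at -4.9 kcal/mol against the start. Only this step of the coupling was computed, starting from the bound boronate.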